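Reading `C=C/[CH:6]=[N+:9](/C)[O-:3].C[N:5]=[CH2:7]>>C=C[C@H:6]1[N:9](C)[O:3][N:5](C)[CH2:7]1` from the drawing: C6 carries the vinyl group and one hydrogen and is double-bonded to N9, and N9 carries a methyl group and O3, with the formal positive charge on N9 and the formal negative charge on O3. In the other molecule, N5 carries a methyl group and is double-bonded to C7, a methylene end. C6-C7 forms, O3-N5 forms, and a ring closes. The ring in `C=C[C@@H:6]1[CH2:7][N:5](C)[O:3][N:9]1C` counts five atoms, C6, N9, O3, N5 and C7, and the vinyl group stays on C6. C6-N9 drops to a single bond. C7-N5 drops to a single bond.

As drawn, from left to right, this step is a 1,3-dipolar cycloaddition of a nitrone to an imine. This way round is computed here as a rival to the other one; whether partners of these two kinds take it in an experiment is not said here.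

The saddle point in these notes is the exo one. What I want pinned down: how high is its barrier, in which kind of energy, and counted from where? How far apart do the numbers for this one saddle point lie?

For all that follows, the level is ωB97M-V/def2-TZVP//B3LYP-D3(BJ)/def2-SVP in the gas phase and the energies are given in electronic energy, unless something else is named; a barrier is counted from the separated molecules. Bare electronic energy comes first, and the calculation gives a barrier in electronic energy above the separated molecules at ωB97M-V/def2-TZVP//B3LYP-D3(BJ)/def2-SVP in the gas phase that comes to 24.7 kcal/mol. Next along the ladder is a barrier in electronic energy with zero-point energy above the separated molecules at ωB97M-V/def2-TZVP//B3LYP-D3(BJ)/def2-SVP in the gas phase that comes to 26.3 kcal/mol. Then comes a barrier in enthalpy above the separated molecules at ωB97M-V/def2-TZVP//B3LYP-D3(BJ)/def2-SVP in the gas phase that comes to 25.5 kcal/mol.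

The free energy of activation is the difference in Gibbs free energy between the transition state and the starting state at a given temperature and standard state, the quantity that enters the rate constant. That kind of energy brings a barrier in free energy (harmonic, 1 atm) above the separated molecules at ωB97M-V/def2-TZVP//B3LYP-D3(BJ)/def2-SVP in the gas phase that comes to 38.9 kcal/mol. Changing the treatment of the low modes brings a barrier in free energy (low modes after Grimme, 1 atm) above the separated molecules at ωB97M-V/def2-TZVP//B3LYP-D3(BJ)/def2-SVP in the gas phase that comes to 39.1 kcal/mol. The standard state is the last choice on this line, with a barrier in free energy (harmonic, 1 M) above the separated molecules at ωB97M-V/def2-TZVP//B3LYP-D3(BJ)/def2-SVP in the gas phase that comes to 37.0 kcal/mol. Its low-mode counterpart is a barrier in free energy (low modes after Grimme, 1 M) above the separated molecules at ωB97M-V/def2-TZVP//B3LYP-D3(BJ)/def2-SVP in the gas phase that comes to 37.2 kcal/mol.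

Now the zero. Two partners offer two places to start the count: the separated molecules and the complex they form. From the complex, the calculation finds a barrier in electronic energy above the complex of the two partners at ωB97M-V/def2-TZVP//B3LYP-D3(BJ)/def2-SVP in the gas phase that comes to 30.0 kcal/mol. Beside it stands a barrier in free energy (harmonic, 1 atm) above the complex of the two partners at ωB97M-V/def2-TZVP//B3LYP-D3(BJ)/def2-SVP in the gas phase that comes to 34.1 kcal/mol. The low-mode variant is a barrier in free energy (low modes after Grimme, 1 atm) above the complex of the two partners at ωB97M-V/def2-TZVP//B3LYP-D3(BJ)/def2-SVP in the gas phase that comes to 32.7 kcal/mol.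

How far apart do the two zeros lie? Counted from the complex of the two partners the barrier in electronic energy at B3LYP-D3(BJ)/def2-SVP in the gas phase is 8.4 kcal/mol higher than counted from the separated molecules. One caution: in a basis of this size each partner borrows the other's basis functions once the two are close, which lowers the complex and the transition state by a few kcal/mol against the separated molecules (basis-set superposition).

The step ends with a reaction energy in electronic energy between the minima at the two ends of the path at B3LYP-D3(BJ)/def2-SVP in the gas phase that comes to 16.8 kcal/mol. It also carries a reaction energy in electronic energy between the minima at the two ends of the path at ωB97M-V/def2-TZVP//B3LYP-D3(BJ)/def2-SVP in the gas phase that comes to 7.4 kcal/mol.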